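As drawn, the step is `CC(C)(OC(F)(F)F)[C:7]#[CH:4].C[BH:5]C>>CC(C)(OC(F)(F)F)[C:7](=[CH2:4])[B:5](C)C`. C7 carries a quaternary carbon that bears two methyl groups and a trifluoromethoxy group, whereas C4, the other end of the triple bond, carries a single hydrogen of its own. B5 bears two methyl groups besides H5. Partner A is `[CH:4]#[C:7]C(C)(C)OC(F)(F)F`, which bears C4 and C7, and partner B is `C[BH:5]C`, which bears H5 and B5. As drawn, from left to right, this step is a hydroboration of an alkyne by a free monomeric borane, boron and hydrogen adding to one side over four centres.

The drawing asks for new bonds C7-B5 and C4-H5, and B5-H5 is lost. Several matters remain open. Does the path pass through any intermediate? How far apart are the reacting atoms at the transition state, and which new bond has come further there? How much has the bond to boron changed? Which partner gives up charge, and what does bending each partner cost?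

The path runs in one stage. The optimised transition state has 2.01 Å for C7-B5 and 2.02 Å for C4-H5 and 1.23 Å for B5-H5 at the transition state. For the progress of each bond, by bond order is meant the Wiberg bond order in the IAO basis, by charge the IAO charge, at B3LYP-D3(BJ)/def2-SVP. The saddle point has C7-B5 with a bond order of 0.37 at the transition state and C4-H5 with a bond order of 0.06. Between the two alkyne carbons, the same structure shows C7-C4 with a bond order of 2.46. C7-B5 is further along than C4-H5 at the transition state. On the breaking bond, B5-H5 has covered 12% of the way to its product bond order at the transition state. On average the three forming and breaking bonds stand at 18% of their change in bond order, and this is an early transition state.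

Now the flow of charge. Across the two molecules, partner A has given up 0.22 e of charge at the transition state, and partner B has taken up 0.22 e of charge at the transition state. The boron centre shows a charge of 0.22 e on B5 at the reactant end of the path beside a charge of 0.05 e on B5 at the transition state.

Energies come next, and what follows is free energy (low modes after Grimme, 1 M) at ωB97M-V/def2-TZVP on geometries from B3LYP-D3(BJ)/def2-SVP in the gas phase, with each barrier counted from the complex of the two partners, wherever nothing else is named. What does it cost, in electronic energy, to bring each partner into shape? The electronic distortion energy of partner A at B3LYP-D3(BJ)/def2-SVP in the gas phase, 5.4 kcal/mol, is smaller than that of partner B, 13.0 kcal/mol. The two distorted partners meet with an electronic interaction energy of -16.6 kcal/mol between the two distorted partners at the transition state at B3LYP-D3(BJ)/def2-SVP in the gas phase.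

How high is the barrier? The calculation gives a 10.0 kcal/mol barrier above the complex of the two partners, in free energy (low modes after Grimme, 1 M) at ωB97M-V/def2-TZVP//B3LYP-D3(BJ)/def2-SVP in the gas phase. The step then ends with a reaction energy of -40.7 kcal/mol between the minima at the two ends of the path, in free energy (low modes after Grimme, 1 M) at ωB97M-V/def2-TZVP//B3LYP-D3(BJ)/def2-SVP in the gas phase.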